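`CC(C)(C)[N:4]=[N+:5]=[N-:7].NC(=O)[CH:1]=[CH2:8]>>CC(C)(C)[N:4]1[N:5]=[N:7][C@H:1](C(N)=O)[CH2:8]1`

`C[N:4]=[N+:5]=[N-:7].NC(=O)[CH:1]=[CH2:8]>>C[N:4]1[N:5]=[N:7][C@H:1](C(N)=O)[CH2:8]1`

Taken from left to right as drawn, the one reaction is a 1,3-dipolar cycloaddition of an azide to an alkene and so is the other.

The alkene on the left-hand side is the same in the tert-butyl member and the methyl member: `[CH2:8]=[CH:1]C(N)=O`, with a carbon-carbon double bond between C1 and C8, an amide group on C1 and a methylene end at C8. Its partner on that side is an azide, a chain of the three nitrogens N4, N5 and N7, drawn with double bonds N4-N5 and N5-N7, a formal positive charge on N5 and a formal negative charge on N7. The tert-butyl member starts from `CC(C)(C)[N:4]=[N+:5]=[N-:7]`, the methyl member from `C[N:4]=[N+:5]=[N-:7]`. On the right-hand side stands one molecule in each member, `CC(C)(C)[N:4]1[CH2:8][C@@H:1](C(N)=O)[N:7]=[N:5]1` for the tert-butyl member and `C[N:4]1[CH2:8][C@@H:1](C(N)=O)[N:7]=[N:5]1` for the methyl member: a five-membered ring of N4, N5, N7, C1 and C8, with no formal charges. The right-hand side has two bonds that the left-hand side has not: N4-C8 and N7-C1. No bond between two atoms is gone. C8-C1 drops to a single bond, and N4-N5 drops to a single bond. The one changed group is the substituent on N4, tert-butyl in one member and methyl in the other. On both sides it sits directly on N4, an atom of the new bond N4-C8.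

Lower means further towards the negative; at 1.0 kcal/mol or less apart, two reaction energies are too close to call; the structures of reactants and products were optimised once, at B3LYP-D3(BJ)/def2-SVP, and both levels use them; either member's reaction energy is a difference between the separate, relaxed molecules of the two sides: right-hand side less left-hand side; the reaction energies compared are electronic ones, for the gas phase.

Taken at B3LYP-D3(BJ)/def2-SVP, the reaction energy is -29.8 kcal/mol in the tert-butyl member's case and -31.9 kcal/mol in the methyl member's; the difference comes to 2.1 kcal/mol, and the lower value belongs to the methyl member.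

The tert-butyl member has a reaction energy of -31.9 kcal/mol at ωB97M-V/def2-TZVP, the methyl member one of -33.7 kcal/mol; the difference comes to 1.8 kcal/mol, and the lower value belongs to the methyl member.

The difference, the methyl member's reaction energy less the tert-butyl member's, is itself a reaction energy: that of a formal exchange, the methyl member's reaction run forwards and the tert-butyl member's run backwards.

As the level changes, the tert-butyl member's reaction energy shifts by -2.1 kcal/mol, the methyl member's by -1.8 kcal/mol; the difference was -2.1 kcal/mol and becomes -1.8 kcal/mol: a change of 0.3 kcal/mol.

For 490 pairs from 505 reactions of the class, a reaction energy shifts by 2.9 kcal/mol in the median, a difference by 0.4 kcal/mol (sizes only); eight in ten differences change by 0.9 kcal/mol at most; ranking is possible at B3LYP-D3(BJ)/def2-SVP for 350 pairs: at ωB97M-V/def2-TZVP the ranking comes out the same in 297, opposite in 3, too close to call in 50; that count includes this pair.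

For a pair of the class that was not counted, the difference at B3LYP-D3(BJ)/def2-SVP serves as the estimate at ωB97M-V/def2-TZVP, to within 0.9 kcal/mol eight times out of ten; in 297 of the 350 ranked pairs the lower member stays the same; the 0.4 kcal/mol of a difference compares with 2.9 kcal/mol for a reaction energy on its own: at least double; whether either level is right in itself, these counts do not say.

Carried over unchanged, this pair's difference would be off by 0.3 kcal/mol, within the 0.9 kcal/mol allowed; the methyl member stays the lower member, at B3LYP-D3(BJ)/def2-SVP and at ωB97M-V/def2-TZVP.

How often such an estimate holds was counted on some computed cases of the class; for further cases it may hold less often.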